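`Fc1c(F)c(F)c(/[CH:6]=[CH:9]\[CH2:4][O:7][C:3]#[N:1])c(F)c1F>>Fc1c(F)c(F)c([C@H:6]([N:1]=[C:3]=[O:7])[CH:9]=[CH2:4])c(F)c1F`

`C1CCC(/[CH:6]=[CH:9]\[CH2:4][O:7][C:3]#[N:1])C1>>C1CCC([C@@H:6]([N:1]=[C:3]=[O:7])[CH:9]=[CH2:4])C1`

Each of the two reactions drawn here, read from left to right, is a [3,3]-sigmatropic rearrangement of an allylic cyanate or thiocyanate to an isocyanate or isothiocyanate.

What stays the same in both reactions is the chain of six atoms that reorganises. Each reactant is an allylic cyanate: C6 and C9 are joined by a carbon-carbon double bond, C9 is bonded to the methylene carbon C4, C4 to the oxygen O7, and O7 to the cyano group, in which C3 is triply bonded to N1.

The same bonds change in the pentafluorophenyl member and the cyclopentyl member. N1-C6 forms and O7-C4 breaks. C9-C6 drops to a single bond, C4-C9 rises to a double bond, C3-O7 rises to a double bond, and N1-C3 drops from a triple to a double bond. At the transition state the reacting atoms N1, C3, O7, C4, C9 and C6 form a ring of six atoms.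

The one group that is changed stands directly on C6, the carbon that receives the new bond to N1. In the pentafluorophenyl member, C6 carries a benzene ring with five fluorine atoms, attached through its remaining ring carbon. In the cyclopentyl member, C6 carries a saturated ring of five carbon atoms, attached through one of them.

Each product is an isocyanate in which C6 is a stereocentre bearing a hydrogen, the changed group, the nitrogen N1 and a vinyl group made up of C9 and C4.

The geometries come from B3LYP-D3(BJ)/def2-SVP for both kinds of energy, the harmonic frequencies from the same level; which barrier is the lower is said only for gaps over 1.0 kcal/mol; the barriers are given at B3LYP-D3(BJ)/def2-SVP, in the gas phase, all of them; either member's barrier starts from the reactant at its lowest located minimum; for the free energies every molecule counts as an ideal gas at 1 atm and 298.15 K.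

In electronic energy the calculation gives 16.6 kcal/mol for the pentafluorophenyl member and 15.0 kcal/mol for the cyclopentyl member: the cyclopentyl member has the lower barrier, by 1.6 kcal/mol.

In free energy one finds a barrier of 15.9 kcal/mol for the pentafluorophenyl member and of 15.3 kcal/mol for the cyclopentyl member; with 0.6 kcal/mol between the two, the barriers are too close to call.

From electronic energy to free energy the pentafluorophenyl member's barrier moves by -0.7 kcal/mol and the cyclopentyl member's by +0.3 kcal/mol; the cyclopentyl member's barrier less the pentafluorophenyl member's makes a gap of -1.6 kcal/mol before the change and of -0.6 kcal/mol after, a move of 1.0 kcal/mol.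

Among 206 counted pairs that 148 reactions of the class form, 0.6 kcal/mol is the median size of a barrier's move and 0.4 kcal/mol that of a gap's; eight of ten gaps move by 1.1 kcal/mol or less; among the 141 pairs with a called gap in electronic energy the order is the same in free energy for 125, the other way round for none and too close to call for 16; this pair is among those counted.

Turning to a further pair of the class, carry the gap over from electronic energy to free energy unchanged and allow 1.1 kcal/mol, which covers eight cases of ten; a barrier by itself moves by 0.6 kcal/mol in the median, more than a gap (0.4 kcal/mol) but less than twice as far; what is counted is what the change of the kind of energy does to a pair's gap, not the error of the harmonic treatment.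

Here the gap moves by 1.0 kcal/mol, which is within the allowance of 1.1 kcal/mol; the order of the two is called in electronic energy and too close to call in free energy.

How often such an estimate holds was counted on some computed cases of the class; for further cases it may hold less often.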